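The 3,5-difluorophenyl member: `C[C:2]1=[CH:1][CH:9]=[C:5](c2cc(F)cc(F)c2)[CH2:10][S:6](=O)(=O)[CH2:4]1>>C[C:2](/[CH:1]=[CH:9]\[C:5](c1cc(F)cc(F)c1)=[CH2:10])=[CH2:4].O=[S:6]=O`. The trifluoroacetyl member: `C[C:2]1=[CH:1][CH:9]=[C:5](C(=O)C(F)(F)F)[CH2:10][S:6](=O)(=O)[CH2:4]1>>C[C:2](/[CH:1]=[CH:9]\[C:5](C(=O)C(F)(F)F)=[CH2:10])=[CH2:4].O=[S:6]=O`.

The two reactions shown share their class: either one, taken from left to right as drawn, is a cheletropic loss of sulfur dioxide from a 2,7-dihydrothiepine 1,1-dioxide to a hexa-1,3,5-triene whose middle double bond is cis along the chain.

The 3,5-difluorophenyl member and the trifluoroacetyl member share one seven-membered ring, made up of S6, C4, C2, C1, C9, C5 and C10, with two oxygens on S6 and a methyl group on C2. On the left-hand side of each reaction this ring is a single molecule, with double bonds between C2 and C1 and between C9 and C5. On the right-hand side there are two molecules: sulfur dioxide, made up of S6 and its two oxygens, and an open carbon chain running from C4 through C2, C1, C9 and C5 to C10. The bond changes are the same for both members. C10-S6 breaks and C4-S6 breaks. C10-C5 rises to a double bond, C9-C1 rises to a double bond and C2-C4 rises to a double bond. C5-C9 drops to a single bond and C1-C2 drops to a single bond.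

The one group that is changed sits on C5. In the 3,5-difluorophenyl member it is a phenyl ring bearing two fluorine atoms; in the trifluoroacetyl member it is a carbonyl carbon bearing a trifluoromethyl group. On the left-hand side, C5 is an atom whose bonds change, and C10 lies between it and S6. On the right-hand side the group is on C5 again, now the carbon that carries the methylene end C10.

Structures are not part of the comparison: reactants and products are those optimised at B3LYP-D3(BJ)/def2-SVP for both levels; two reaction energies within 1.0 kcal/mol of each other are too close to call; otherwise the more negative one is named as the lower; either member's reaction energy is a difference between the separate, relaxed molecules of the two sides: right-hand side less left-hand side; only the level changes; the reaction energies stay electronic and in the gas phase.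

At M06-2X/def2-TZVP the 3,5-difluorophenyl member shows a reaction energy of 27.1 kcal/mol, the trifluoroacetyl member one of 28.2 kcal/mol, so that the 3,5-difluorophenyl member lies 1.1 kcal/mol lower.

The 3,5-difluorophenyl member's reaction energy at ωB97M-V/def2-TZVP amounts to 27.0 kcal/mol, the trifluoroacetyl member's to 27.8 kcal/mol; neither is named as the lower, since 0.8 kcal/mol is too close to call.

Subtracting the 3,5-difluorophenyl member's reaction energy from the trifluoroacetyl member's gives the energy of a formal exchange: the trifluoroacetyl member's reaction forwards, the 3,5-difluorophenyl member's backwards.

On going from M06-2X/def2-TZVP to ωB97M-V/def2-TZVP the reaction energy of the 3,5-difluorophenyl member shifts by -0.1 kcal/mol, the one of the trifluoroacetyl member by -0.4 kcal/mol; the difference reads +1.1 kcal/mol at M06-2X/def2-TZVP and +0.8 kcal/mol at ωB97M-V/def2-TZVP and so changes by 0.3 kcal/mol.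

Within the class (128 counted pairs from 92 reactions), 0.2 kcal/mol is the median size of a difference's change, 0.1 kcal/mol that of a reaction energy's shift; in eight pairs out of ten the change is 0.4 kcal/mol or less; a lower member is named at M06-2X/def2-TZVP in 71 pairs; at ωB97M-V/def2-TZVP that member stays lower in 67, gives way in none, and the call is too close in 4; this pair is part of that count.

Given a further pair from this class, the difference at ωB97M-V/def2-TZVP can be put equal to the one at M06-2X/def2-TZVP, a rule that is off by 0.4 kcal/mol or less eight times out of ten; of the 71 ranked pairs the ranking survives in 67; in this class one reaction energy alone shifts no more than a difference changes: 0.1 kcal/mol against 0.2 kcal/mol in the median; the counts compare one setting with the other and give no verdict on either level.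

Carried over unchanged, this pair's difference would be off by 0.3 kcal/mol, within the 0.4 kcal/mol allowed; and a ranking is possible at M06-2X/def2-TZVP (the 3,5-difluorophenyl member lower) but not at ωB97M-V/def2-TZVP.

How often such an estimate holds was counted on some computed cases of the class; for further cases it may hold less often.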